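On the board we have the propanoyl member as drawn: `CCC(=O)C[C:2](=[O:3])[CH2:6][SiH3:4]>>CCC(=O)C[C:2]([O:3][SiH3:4])=[CH2:6]`. Let us read it slowly. C6 is a methylene end that carries the silyl group, with silicon labelled Si4. C6 is bonded to C2, the carbonyl carbon, and C2 holds O3 by a double bond. The third neighbour of C2 is a methylene of the chain. Across the arrow, Si4-O3 forms and Si4-C6 breaks, C6-C2 rises to a double bond, and C2-O3 drops to a single bond.

We write the second member beside it, with the same four labelled atoms. That chain methylene carries the group we vary. In `CCC(=O)C[C:2](=[O:3])[CH2:6][SiH3:4]` it is propanoyl, and in `COC(=O)CC[C:2](=[O:3])[CH2:6][SiH3:4]` it is (methoxycarbonyl)methyl. Each group is joined to C2 through that one methylene, and neither holds an atom that gains or loses a bond.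

What might one make of this from the structures alone? The forecaster reasoned that the propanoyl carbonyl would withdraw electrons through the sigma framework. The forecaster pictured its oxygen swinging toward silicon at the transition state. That contact should help silicon and the negative charge. The ester carbonyl would stand one bond further out. Its oxygen should be less basic, and any contact to silicon should be geometrically less favorable. The forecaster concluded that the propanoyl member would have the lower barrier. It expected a small gap because neither group would touch the reacting atoms.

Barriers are counted from the reactant at its lowest located minimum; unless something else is named they are given in electronic energy, in the gas phase, at ωB97M-V/def2-TZVP//B3LYP-D3(BJ)/def2-SVP. The blind forecast that the propanoyl member would have the lower barrier does not hold: the barrier in electronic energy above the reactant at its lowest located minimum at ωB97M-V/def2-TZVP//B3LYP-D3(BJ)/def2-SVP in the gas phase for the (methoxycarbonyl)methyl member, 28.1 kcal/mol, is lower than that for the propanoyl member, 29.7 kcal/mol. As for the size of the separation, the blind forecast of 1.5 kcal/mol for the gap by which the propanoyl member would lie below the other, both barriers taken in electronic energy above the reactant at its lowest located minimum at ωB97M-V/def2-TZVP//B3LYP-D3(BJ)/def2-SVP in the gas phase, came out 3.1 kcal/mol too large. Read from one member across to the other, the barrier in electronic energy above the reactant at its lowest located minimum at ωB97M-V/def2-TZVP//B3LYP-D3(BJ)/def2-SVP in the gas phase of the propanoyl member lies 1.6 kcal/mol above that of the (methoxycarbonyl)methyl member.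

Now the two transition states. The bond orders are of Wiberg's kind, in the IAO basis, at B3LYP-D3(BJ)/def2-SVP. We ask how far Si4-O3 has come in each member, then Si4-C6, then how evenly the two change. The two members are about the same in the mean share of their change in bond order that the two forming and breaking bonds have made, the share of its change in bond order that Si4-O3 has made, the share of its change in bond order that Si4-C6 has made and the synchronicity, all at the transition state. For the place of the saddle point along the path, the transition state is central in both members.

Where does the step end? The reaction energy in electronic energy between the separate, relaxed molecules of the two sides at ωB97M-V/def2-TZVP//B3LYP-D3(BJ)/def2-SVP in the gas phase for the (methoxycarbonyl)methyl member, -6.0 kcal/mol, and that for the propanoyl member, -6.7 kcal/mol, are about the same. Last on the board comes one further pair of barriers: the barrier in electronic energy above the reactant at its lowest located minimum at B3LYP-D3(BJ)/def2-SVP in the gas phase for the (methoxycarbonyl)methyl member, 32.2 kcal/mol, is lower than that for the propanoyl member, 34.1 kcal/mol.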